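`CC(C)[C+]([CH:5]=[CH2:2])[CH:3]=[CH2:9]`

Notes to self. C2-C9 is the bond to make, the new link between the two methylene ends of the cation. C2-C5 drops to a single bond, C3-C9 drops to a single bond, and nothing breaks outright. Reactant: `CC(C)[C+]([CH:5]=[CH2:2])[CH:3]=[CH2:9]`. The positive charge is drawn on the carbon that carries the isopropyl group, and that carbon also holds two vinyl groups, one running from C5 to C2, the other from C3 to C9. Product: `CC(C)C1=[CH:3][CH2:9][CH2:2][CH+:5]1`. The product as drawn is a five-membered ring. In it the isopropyl carbon has a double bond to C3, and the positive charge stands on C5.

The saddle point and the minima on both sides were optimised at B3LYP-D3(BJ)/def2-SVP, and every other level here is a single point on those structures. How high is the barrier to closing C2-C9, and how far does that number differ from level to level? What does the reaction energy come to at each level?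

For these notes, energies are given in electronic energy at B3LYP-D3(BJ)/def2-SVP in the gas phase, unless something else is named, and a barrier is counted from the reactant at its lowest located minimum.

For the climb to the saddle point, the calculation at the geometry's own level has a barrier in electronic energy above the reactant at its lowest located minimum at B3LYP-D3(BJ)/def2-SVP in the gas phase that comes to 9.0 kcal/mol. Then the single points, name by name, opening with the two that share a functional name with the geometry's level. The opening single point yields a barrier in electronic energy above the reactant at its lowest located minimum at B3LYP/6-31G(d)//B3LYP-D3(BJ)/def2-SVP in the gas phase that comes to 9.3 kcal/mol. The second comes out with a barrier in electronic energy above the reactant at its lowest located minimum at B3LYP-D3(BJ)/def2-TZVP//B3LYP-D3(BJ)/def2-SVP in the gas phase that comes to 9.0 kcal/mol. Three levels with other functional names remain. The third single point gives a barrier in electronic energy above the reactant at its lowest located minimum at M06-2X/6-31G(d)//B3LYP-D3(BJ)/def2-SVP in the gas phase that comes to 7.3 kcal/mol. The fourth returns a barrier in electronic energy above the reactant at its lowest located minimum at PBE0-D3(BJ)/def2-SVP//B3LYP-D3(BJ)/def2-SVP in the gas phase that comes to 6.4 kcal/mol. The final single point in this set has a barrier in electronic energy above the reactant at its lowest located minimum at ωB97X-D/def2-TZVP//B3LYP-D3(BJ)/def2-SVP in the gas phase that comes to 7.9 kcal/mol.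

Now the reaction energies, with the levels in the same order. The geometry's own level has a -18.1 kcal/mol reaction energy in electronic energy between the separate, relaxed molecules of the two sides at B3LYP-D3(BJ)/def2-SVP in the gas phase. The opening single point yields a -18.3 kcal/mol reaction energy in electronic energy between the separate, relaxed molecules of the two sides at B3LYP/6-31G(d)//B3LYP-D3(BJ)/def2-SVP in the gas phase. The second comes out with a -16.3 kcal/mol reaction energy in electronic energy between the separate, relaxed molecules of the two sides at B3LYP-D3(BJ)/def2-TZVP//B3LYP-D3(BJ)/def2-SVP in the gas phase. The third gives a -21.7 kcal/mol reaction energy in electronic energy between the separate, relaxed molecules of the two sides at M06-2X/6-31G(d)//B3LYP-D3(BJ)/def2-SVP in the gas phase. The fourth returns a -25.4 kcal/mol reaction energy in electronic energy between the separate, relaxed molecules of the two sides at PBE0-D3(BJ)/def2-SVP//B3LYP-D3(BJ)/def2-SVP in the gas phase. The fifth has a -22.5 kcal/mol reaction energy in electronic energy between the separate, relaxed molecules of the two sides at ωB97X-D/def2-TZVP//B3LYP-D3(BJ)/def2-SVP in the gas phase.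

Back to the barrier, for the shifts against the geometry's own level, again in the same order. Taking the opening single point, going from B3LYP-D3(BJ)/def2-SVP to B3LYP/6-31G(d)//B3LYP-D3(BJ)/def2-SVP, in electronic energy in the gas phase, moves the barrier, counted from the reactant at its lowest located minimum, by 0.2 kcal/mol, which counts as about the same. For the second, going from B3LYP-D3(BJ)/def2-SVP to B3LYP-D3(BJ)/def2-TZVP//B3LYP-D3(BJ)/def2-SVP, in electronic energy in the gas phase, moves the barrier, counted from the reactant at its lowest located minimum, by 0.1 kcal/mol, which counts as about the same. With the third, going from B3LYP-D3(BJ)/def2-SVP to M06-2X/6-31G(d)//B3LYP-D3(BJ)/def2-SVP, in electronic energy in the gas phase, lowers the barrier, counted from the reactant at its lowest located minimum, by 1.7 kcal/mol. With the fourth, going from B3LYP-D3(BJ)/def2-SVP to PBE0-D3(BJ)/def2-SVP//B3LYP-D3(BJ)/def2-SVP, in electronic energy in the gas phase, lowers the barrier, counted from the reactant at its lowest located minimum, by 2.6 kcal/mol. And with the fifth, going from B3LYP-D3(BJ)/def2-SVP to ωB97X-D/def2-TZVP//B3LYP-D3(BJ)/def2-SVP, in electronic energy in the gas phase, lowers the barrier, counted from the reactant at its lowest located minimum, by 1.1 kcal/mol.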